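`CC[C@@:9]1(c2ccncc2)[CH2:7][C:8](=O)[O:2]1`

The bonds to keep your eye on are C7-C8, C9-O2, C7-C9 and O2-C8, and here they are in the step as drawn: `CC[C@@:9]1(c2ccncc2)[CH2:7][C:8](=O)[O:2]1>>CC[C:9](c1ccncc1)=[CH2:7].O=[C:8]=[O:2]`. As drawn, from left to right, this step is a loss of carbon dioxide from a beta-lactone ([2+2] cycloreversion to an alkene). What is the reactant, then? It holds a four-membered ring of C9, C7, C8 and O2. Walk round it and you meet C9 bonded to O2, O2 to C8, C8 to C7, and C7 back to C9. C8 is the carbonyl carbon of the lactone: it carries a second oxygen, doubly bonded and outside the ring, and O2 is the ring oxygen of the ester link. C7 is a ring methylene with two hydrogens, and it lies between C8 and C9. What sits on C9? Four different things: the ring oxygen O2, the ring carbon C7, an ethyl group, and a pyridine ring joined through the carbon para to its nitrogen. That makes C9 a quaternary stereocentre, drawn with one defined configuration. None of the bonds inside the ethyl group or the pyridine ring changes. Which bonds go? C7-C8 breaks, and C9-O2 breaks. These are two opposite single bonds of the ring, so the ring comes apart into two molecules. And the remaining two bonds? C7-C9 rises to a double bond, and O2-C8 rises to a double bond. The new alkene has a methylene end at C7, and C9 now bears the ethyl group and the pyridine ring, its stereocentre gone. C8 now bears two double bonds to oxygen, one of them to O2, in carbon dioxide. Both barriers are electronic energies in the gas phase, counted from the reactant at its lowest located minimum, on geometries from B3LYP-D3(BJ)/def2-SVP. 34.5 kcal/mol at B3LYP-D3(BJ)/def2-SVP, 30.7 kcal/mol at B3LYP-D3(BJ)/def2-TZVP: this step's barrier moves by -3.8 kcal/mol between the two. The class's own record, 166 steps computed alike: a median move of -3.1 kcal/mol, eight of ten from -3.9 kcal/mol to -2.3 kcal/mol: this step lies inside that span. In eight of ten or more of these steps the class's median, added to the barrier at B3LYP-D3(BJ)/def2-SVP, gave the barrier at B3LYP-D3(BJ)/def2-TZVP to within 0.8 kcal/mol: on a next step of the class computed alike allow for that much. For this step the sum is 31.4 kcal/mol and the barrier at B3LYP-D3(BJ)/def2-TZVP 30.7 kcal/mol: 0.7 kcal/mol apart, within the allowance. This step's barrier is better taken from ωB97M-V/def2-TZVP, which on the same geometries gives 40.1 kcal/mol.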